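The reactant `C[CH:4]([NH2:6])[C:2](=O)ON[CH:8]=[O:1]` carries a methyl group and an amino group on C4. Next to C4 stands the ester carbon C2, whose single-bonded oxygen leads on to a nitrogen, and that nitrogen bears the formyl group made of C8 and O1. The amino nitrogen N6 holds the hydrogen H6.

What must change to reach `[H]/[N:6]=[CH:4]\C` and `O=[C:2]1ON[CH:8]1[OH:1]`? C2-C8 forms, and with it a ring of four atoms closes. C4-C2 breaks, which sets the alpha carbon free. N6-H6 breaks and O1-H6 forms, so the hydrogen ends on the formyl oxygen. C4-N6 rises to a double bond, and C8-O1 drops to a single bond. The reacting atoms make up a ring of six in the transition state.

What would one expect from the structures alone? The forecaster reasoned that a small ring with an oxygen-nitrogen bond and a carbonyl group would cost a great deal of energy. It reasoned that the carbon-carbon bond to be cut is an ordinary one, and that the amino group would give it only limited help. The forecaster concluded that the barrier should be very high. Because the products looked costly and the bonding is so widely rearranged, the forecaster expected a late transition state. The forecaster pictured the heavy atoms moving at the transition state, with the hydrogen expected to move afterward, so that the path would run in two stages through a single transition state. Within the transfer of the hydrogen, the forecaster thought that N6-H6 would lengthen before O1-H6 takes shape.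

Two conventions come before the path is followed. For the energies, energies are given in electronic energy at B3LYP-D3(BJ)/def2-SVP in the gas phase, unless something else is named, and a barrier is counted from the minimum at the reactant end of the path. For the bonds, the charges are IAO charges and the bond orders are of Wiberg's kind, in the IAO basis.

Where do the four bonds stand in the middle of the stretch? The carbon-carbon bonds and the two bonds to H6 are the things to look at there: at 51% of the stretch of the path in which the bonds change the electronic energy at B3LYP-D3(BJ)/def2-SVP in the gas phase is 57.8 kcal/mol above the minimum at the reactant end of the path, with C2-C8 at 2.12 Å (bond order 0.26), O1-H6 at 1.71 Å (0.09), C4-C2 at 2.23 Å (0.37), N6-H6 at 1.03 Å (0.80).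

Where is the top, and how high is it? The calculation finds that the transition state lies at 61% of the stretch of the path in which the bonds change. The climb comes out as a barrier of 60.0 kcal/mol in electronic energy above the minimum at the reactant end of the path at B3LYP-D3(BJ)/def2-SVP in the gas phase. On the same geometries the calculation gives a barrier of 64.1 kcal/mol in electronic energy above the minimum at the reactant end of the path at ωB97M-V/def2-TZVP//B3LYP-D3(BJ)/def2-SVP in the gas phase. On the height: the blind forecast of 48.0 kcal/mol for the barrier in electronic energy above the minimum at the reactant end of the path at B3LYP-D3(BJ)/def2-SVP in the gas phase came out 12.0 kcal/mol too low. On the position: the blind forecast that the transition state would be late does not hold: judged by how far the bond changes have come, the transition state is central.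

Which bond changes before which? For the two carbon-carbon bonds, along the path C2-C8 lags behind C4-C2. For the cleavage and the hydrogen's departure, along the path C4-C2 changes before N6-H6. On the hydrogen's two bonds: the blind forecast that N6-H6 would change before O1-H6 along the path stays open: the calculation does not settle it.

What remains to be seen is the hydrogen and the new ring near the product end: at 99% of the stretch of the path in which the bonds change the electronic energy at B3LYP-D3(BJ)/def2-SVP in the gas phase is 37.3 kcal/mol above the minimum at the reactant end of the path, with C2-C8 at 1.67 Å (bond order 0.82), O1-H6 at 1.01 Å (0.67), C4-C2 at 2.68 Å (0.02), N6-H6 at 1.57 Å (0.20).

How many stages does the path have? On the shape: the blind forecast that the path would run in two stages does not hold: the path runs in one stage.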